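The forecaster could see the two drawn reactants, the drawn product, the list of bonds that change, and the level and medium of the question. It could see no energy, no length and no bond order from the calculation. To name the molecules, partner A is `[CH:4]#[N+:5][CH2-:1]`, which bears C1, C4 and N5, and partner B is `CN(C)/[CH:7]=[CH:9]/C#N`, which bears C7 and C9. As drawn, partner A is a chain of three heavy atoms with a formal negative charge on the methylene carbon C1 and a formal positive charge on N5. Partner B carries a dimethylamino group on C7 and a cyano group on C9, on opposite sides of the double bond. In the product `CN(C)[C@H:7]1[CH2:1][N:5]=[CH:4][C@@H:9]1C#N` the five labelled atoms make up a five-membered ring. Two bonds form, C4-C9 and C1-C7, the drawn double bond C9-C7 drops to a single bond, and the drawn triple bond C4-N5 drops to a double bond.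

From these structures the forecaster pictured a cycloaddition in which both new bonds would be made in one transition state. The forecaster reasoned that the amino group should push electron density toward C9, and that the cyano group should leave C7 as the site open to a nucleophile. It reasoned that the carbanionic C1 would therefore attack C7, while C9 would attack C4 as the cationic end, but this picture of partner A is probably mistaken, since the more nucleophilic end of a simple nitrile ylide is usually the nitrile carbon, here C4. The forecaster thought that the C1-C7 contact should be the further developed of the two, since on that same picture it judged the carbanion to be the most reactive centre present. The distance at C1-C7 was accordingly expected to be the shorter one and that at C4-C9 the longer one. On the barrier, the forecaster argued that a dipole of this kind should react readily with an alkene. It thought that push and pull on the same double bond would partly cancel, but that the polarisation should still help. The forecaster assumed that counting from an already stabilised complex would add something to the climb. Because it judged the ring closure to release much energy, the transition state was expected to come early, with long forming bonds.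

The geometry of the saddle point comes first. The optimised structure has C4-C9 measuring 2.34 Å at the transition state, against C4-C9 measuring 1.53 Å at the product end of the path. For this contact, the blind forecast of 2.45 Å for C4-C9 at the transition state is 0.11 Å longer than the calculated value and counts as a hit. The other new bond appears as C1-C7 measuring 2.41 Å, and it ends as C1-C7 measuring 1.56 Å at the product end of the path. The blind forecast of 2.25 Å for C1-C7 at the transition state is 0.16 Å shorter than the calculated value. Set side by side, C1-C7 at the transition state, 2.41 Å, is longer than C4-C9, 2.34 Å. The guess that C1-C7 would be the shorter contact does not hold.

Lengths alone do not tell how much bonding is present, and bond orders are the next thing to ask about. For what follows, by bond order is meant the Wiberg bond order in the IAO basis, by charge the IAO charge, at B3LYP-D3(BJ)/def2-SVP. In these terms, the bond order of C4-C9 at the transition state, 0.26, and that of C1-C7, 0.29, are about the same. The calculation also finds that at the transition state, C1-C7 and C4-C9 are about equally far along, with a synchronicity of 0.94 at the transition state. Two of the other bonds that change are C9-C7 with a bond order of 1.42 at the transition state and N5-C1, which is drawn single in both reactant and product but changes in computed order, with a bond order of 1.35. Along the whole route from complex to ring, the path has a single stage.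

The frontier orbitals of the separate molecules bear on the direction of electron flow. Here the gap from the HOMO of partner A to the LUMO of partner B at B3LYP-D3(BJ)/def2-SVP, 5.3 eV, and the gap from the HOMO of partner B to the LUMO of partner A at B3LYP-D3(BJ)/def2-SVP, 5.4 eV, are about the same.

How far along the path does the saddle point lie? Measured by bond order, the two forming bonds have made 28% of their change in bond order on average at the transition state. As to its position, the blind forecast that the transition state would be early holds: the transition state is early.

The energies remain. A convention is needed: the level is ωB97M-V/def2-TZVP//B3LYP-D3(BJ)/def2-SVP in the gas phase and the energies are given in electronic energy, unless something else is named; a barrier is counted from the complex of the two partners. The ring closure shows a reaction energy in electronic energy between the minima at the two ends of the path at ωB97M-V/def2-TZVP//B3LYP-D3(BJ)/def2-SVP in the gas phase that comes to -55.7 kcal/mol. A continuum solvent was also tried: going from the gas phase to the SMD (solvation model based on density) continuum model of toluene at B3LYP-D3(BJ)/def2-SVP, in electronic energy, raises the barrier, counted from the separated molecules, by 2.3 kcal/mol, and going from the gas phase to the SMD (solvation model based on density) continuum model of acetonitrile at B3LYP-D3(BJ)/def2-SVP, in electronic energy, raises the barrier, counted from the separated molecules, by 3.8 kcal/mol. Other functionals on the same structures give a 16.5 kcal/mol barrier in electronic energy above the complex of the two partners at PBE0-D3(BJ)/def2-SVP//B3LYP-D3(BJ)/def2-SVP in the gas phase and a 17.6 kcal/mol barrier in electronic energy above the complex of the two partners at M06-2X/6-311+G(d,p)//B3LYP-D3(BJ)/def2-SVP in the gas phase. The climb from the complex to the saddle point comes out as an 18.8 kcal/mol barrier in electronic energy above the complex of the two partners at ωB97M-V/def2-TZVP//B3LYP-D3(BJ)/def2-SVP in the gas phase. Against that value, the blind forecast of 12.0 kcal/mol for the barrier in electronic energy above the complex of the two partners at ωB97M-V/def2-TZVP//B3LYP-D3(BJ)/def2-SVP in the gas phase lies 6.8 kcal/mol under the calculated value.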